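How high is the barrier of this step, and how much should I allow for on the next one of its kind?

Take the bonds in `C[S@@:2]([CH2:8][CH3:7])=[N:9]S(=O)(=O)c1ccccc1Cl>>[CH2:7]=[CH2:8].C[S:2][NH:9]S(=O)(=O)c1ccccc1Cl`: H7-N9 has to form, while H7-C7 and C8-S2 have to break. As drawn, from left to right, this step is a syn elimination of a sulfilimine over five centres, the nitrogen taking the beta hydrogen, giving an alkene and a sulfenamide.

Start with the reactant. Its sulfur, S2, carries three groups: a methyl group, an ethyl group and the nitrogen N9, to which it is drawn with a double bond. S2 is a stereocentre, drawn with one definite configuration. The ethyl group is joined to S2 through its methylene carbon, C8, and C7 is the methyl carbon at the end of that group, where H7 is one of three hydrogens. N9 has no hydrogen in the reactant; besides S2 it bears a sulfonyl group. The sulfur of that group holds two oxygens and a benzene ring, and the ring has a chlorine on the carbon next to the one bonded to the sulfonyl sulfur. No atom on either side is drawn with a formal charge.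

The five reacting centres are S2, C8, C7, H7 and N9. In the products, C7-C8 rises to a double bond, and C7 and C8 leave as ethene, each with two hydrogens. The sulfenamide has a new N-H bond: N9 bears the former H7, the sulfonyl group and S2, now through a single bond, and S2 bears N9 and the methyl group.

Counted from the reactant at its lowest located minimum: electronic energies, gas phase, geometries from B3LYP-D3(BJ)/def2-SVP throughout. This step's barrier is 24.7 kcal/mol at B3LYP/def2-SVP and 25.0 kcal/mol at B3LYP-D3(BJ)/def2-SVP: it moves by +0.3 kcal/mol. In its class the 95 steps computed alike have a median move of 0.0 kcal/mol; eight of ten moves range from -0.8 kcal/mol to +0.8 kcal/mol: this step lies inside that span. Little comes from the class's median move, 0.0 kcal/mol, so look to the allowance; the class's median added to the barrier at B3LYP/def2-SVP estimates the barrier at B3LYP-D3(BJ)/def2-SVP for a next step computed alike, 0.8 kcal/mol being the allowance: in eight of ten cases or more a counted step stayed within the allowance. Taken as it is, this step's barrier at B3LYP/def2-SVP misses the one at B3LYP-D3(BJ)/def2-SVP by 0.3 kcal/mol; the median puts the sum at 24.7 kcal/mol, a distance of 0.3 kcal/mol: within the allowance. This step is itself among the 95 steps counted. This step's barrier is better taken from ωB97M-V/def2-TZVP, which on the same geometries gives 35.6 kcal/mol.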